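The cyclopropyl member: `O=c1o[cH:5][cH:4][cH:8][cH:6]1.C1CC1[CH:9]=[CH2:3]>>O=C1O[C@@H:5]2[CH:4]=[CH:8][C@H:6]1[C@@H:9](C1CC1)[CH2:3]2`

The nitro member: `O=c1o[cH:5][cH:4][cH:8][cH:6]1.O=[N+]([O-])[CH:9]=[CH2:3]>>O=C1O[C@H:5]2[CH:4]=[CH:8][C@@H:6]1[C@H:9]([N+](=O)[O-])[CH2:3]2`

Each of the two reactions drawn here, read from left to right, is a Diels-Alder reaction of a 2-pyrone with an alkene.

One swap separates the two drawings: the group on C9 is cyclopropyl in the cyclopropyl member and nitro in the nitro member. The pyrone is a six-membered ring of the carbonyl carbon, the ring oxygen, C5, C4, C8 and C6, with C5 bonded to the ring oxygen and C6 to the carbonyl carbon. The alkene partner is C9 doubly bonded to C3, and C3 is a methylene end. In the nitro group, nitrogen sits directly on C9, carrying a formal plus charge with one oxygen formally minus; in the cyclopropyl group, one carbon of a three-membered ring sits on C9. Either way the varied group is on an atom that gains a bond. Two bonds form in both members: C6-C9 and C5-C3. None breaks as drawn. C9-C3 drops to a single bond, as do C4-C5 and C6-C8, and C8-C4 rises to a double bond. Each product is a bicyclic lactone: C5 and C6 are the bridgeheads, linked by three two-atom bridges, namely C4 and C8 with their double bond, the ring oxygen and carbonyl carbon, and C3 and C9, with the varied group still on C9.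

At 1.0 kcal/mol or less a gap counts as too close to call; both media use one set of geometries, optimised in the gas phase; every barrier below is an electronic energy at B3LYP-D3(BJ)/def2-SVP; both members' barriers are counted from the separated molecules.

In the gas phase one finds a barrier of 16.4 kcal/mol for the cyclopropyl member and of 11.4 kcal/mol for the nitro member: the nitro member has the lower barrier, by 5.0 kcal/mol.

The barriers in a conductor-like polarizable continuum model of acetonitrile are 16.5 kcal/mol for the cyclopropyl member and 12.1 kcal/mol for the nitro member; the nitro member's is the lower by 4.4 kcal/mol.

The change from the gas phase to the conductor-like model of acetonitrile moves the cyclopropyl member's barrier by +0.1 kcal/mol and the nitro member's by +0.7 kcal/mol; with its sign, as the nitro member's barrier less the cyclopropyl member's, the gap reads -5.0 kcal/mol and then -4.4 kcal/mol: a move of 0.6 kcal/mol.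

Across 178 counted pairs of 125 reactions in this class, the sizes of the moves have these medians: 0.6 kcal/mol for a barrier, 0.7 kcal/mol for a gap; for eight of ten gaps the move is 1.2 kcal/mol or less; 128 of the pairs have a gap that is called in the gas phase: in the conductor-like model of acetonitrile the order is kept in 111 of these, turned round in none and too close to call in 17; the count takes in this pair too.

For a further pair of this class, take the gap in the gas phase as the estimate of the gap in the conductor-like model of acetonitrile, usually to within 1.2 kcal/mol; the barriers themselves move no further in this class: 0.6 kcal/mol in the median against 0.7 kcal/mol; the 1.2 kcal/mol comes from the spread of the gaps' moves and says nothing of the error of the continuum model.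

Here the gap moves by 0.6 kcal/mol, which is within the allowance of 1.2 kcal/mol; and the order stands: the lower barrier is the nitro member's in the gas phase and in the conductor-like model of acetonitrile.

How often such an estimate holds was counted on some computed cases of the class; for further cases it may hold less often.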